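`C[B:1](C)[CH2:4]/[CH:6]=[CH:8]/C(F)(F)F`

A: Start at boron. B1 carries two methyl groups and the methylene carbon C4. C4 is joined to C6, C6 is double-bonded to C8, and C8 bears the trifluoromethyl group.

B: And where does boron end up?

A: Drawn out, the step is `C[B:1](C)[CH2:4]/[CH:6]=[CH:8]/C(F)(F)F>>C[B:1](C)[C@H:8](C(F)(F)F)[CH:6]=[CH2:4]`. Boron now sits on C8, next to the trifluoromethyl group, and C4 has become a methylene end.

B: Which bonds have to change for that?

A: B1-C8 forms and B1-C4 breaks. C6-C8 drops to a single bond, and C4-C6 rises to a double bond. As drawn, from left to right, this step is a 1,3-borotropic shift of an allylboron compound.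

B: Where do the structures come from?

A: The saddle point and the minima on both sides were optimised at B3LYP-D3(BJ)/def2-SVP, and every other level here is a single point on those geometries. The level is B3LYP-D3(BJ)/def2-SVP in the gas phase and the energies are given in electronic energy, unless something else is named; a barrier is counted from the reactant at its lowest located minimum.

B: Then two open questions. How high is the barrier, and where do the two sides stand?

A: The calculation finds a 14.4 kcal/mol barrier in electronic energy above the reactant at its lowest located minimum at B3LYP-D3(BJ)/def2-SVP in the gas phase. Beside it stands a reaction energy of -0.8 kcal/mol in electronic energy between the separate, relaxed molecules of the two sides at B3LYP-D3(BJ)/def2-SVP in the gas phase.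

B: Take M06-2X/6-311+G(d,p) next. What does the step come to there?

A: Single points give an 11.8 kcal/mol barrier in electronic energy above the reactant at its lowest located minimum at M06-2X/6-311+G(d,p)//B3LYP-D3(BJ)/def2-SVP in the gas phase, and for the two sides a reaction energy of -0.9 kcal/mol in electronic energy between the separate, relaxed molecules of the two sides at M06-2X/6-311+G(d,p)//B3LYP-D3(BJ)/def2-SVP in the gas phase.

B: And set beside the level of the geometries?

A: Set against B3LYP-D3(BJ)/def2-SVP, M06-2X/6-311+G(d,p)//B3LYP-D3(BJ)/def2-SVP lowers the barrier, counted from the reactant at its lowest located minimum, by 2.7 kcal/mol, both in electronic energy in the gas phase.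

B: What about ωB97M-V/def2-TZVP?

A: This one has a 13.2 kcal/mol barrier in electronic energy above the reactant at its lowest located minimum at ωB97M-V/def2-TZVP//B3LYP-D3(BJ)/def2-SVP in the gas phase, along with a reaction energy of -0.2 kcal/mol in electronic energy between the separate, relaxed molecules of the two sides at ωB97M-V/def2-TZVP//B3LYP-D3(BJ)/def2-SVP in the gas phase. Set against B3LYP-D3(BJ)/def2-SVP, ωB97M-V/def2-TZVP//B3LYP-D3(BJ)/def2-SVP lowers the barrier, counted from the reactant at its lowest located minimum, by 1.2 kcal/mol, both in electronic energy in the gas phase.

B: That leaves one name with two basis sets. What does ωB97X-D/6-311+G(d,p) give?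

A: The step there carries a 14.7 kcal/mol barrier in electronic energy above the reactant at its lowest located minimum at ωB97X-D/6-311+G(d,p)//B3LYP-D3(BJ)/def2-SVP in the gas phase, with a reaction energy of 0.2 kcal/mol in electronic energy between the separate, relaxed molecules of the two sides at ωB97X-D/6-311+G(d,p)//B3LYP-D3(BJ)/def2-SVP in the gas phase. Set against B3LYP-D3(BJ)/def2-SVP, ωB97X-D/6-311+G(d,p)//B3LYP-D3(BJ)/def2-SVP moves the barrier, counted from the reactant at its lowest located minimum, by 0.3 kcal/mol, which counts as about the same, both in electronic energy in the gas phase.

B: And ωB97X-D/def2-TZVP?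

A: On the same structures we get a 14.4 kcal/mol barrier in electronic energy above the reactant at its lowest located minimum at ωB97X-D/def2-TZVP//B3LYP-D3(BJ)/def2-SVP in the gas phase, and for the two sides a reaction energy of 0.5 kcal/mol in electronic energy between the separate, relaxed molecules of the two sides at ωB97X-D/def2-TZVP//B3LYP-D3(BJ)/def2-SVP in the gas phase. Set against B3LYP-D3(BJ)/def2-SVP, ωB97X-D/def2-TZVP//B3LYP-D3(BJ)/def2-SVP moves the barrier, counted from the reactant at its lowest located minimum, by 0.0 kcal/mol, which counts as about the same, both in electronic energy in the gas phase.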